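In `CC[N:6]=[N+:5]=[N-:4].C[C:7](C)=[CH2:9]>>CC[N:6]1[N:5]=[N:4][C:7](C)(C)[CH2:9]1`, two bonds have to be made, N6-C9 and N4-C7, while N6-N5 and C9-C7 each drop to a single bond.

As drawn, from left to right, this step is a 1,3-dipolar cycloaddition of an azide to an alkene.

What are the two molecules? The left one is ethyl azide, an unbranched chain of three nitrogens, N6, N5 and N4, with an ethyl group on N6. It is drawn with a formal positive charge on N5 and a formal negative charge on N4. The other is isobutene, whose double bond joins C7 to C9.

What sits at the reacting atoms? N6 carries the ethyl group, and N4, the end of the nitrogen chain, carries nothing beyond its link to N5. C7 carries two methyl groups, and C9 is a methylene end with two hydrogens.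

Which atom meets which? The nitrogen with the ethyl group, N6, meets the methylene end C9, and the terminal nitrogen N4 meets C7, the carbon with the two methyl groups.

And N5-N4? It is drawn as a double bond on both sides of the arrow.

What is new in the product? A five-membered ring closes through N6, N5, N4, C7 and C9, and the drawn formal charges are gone. N6 now bears the ethyl group, N5 and C9, each by a single bond. C7 now bears its two methyl groups, N4 and C9, and C9 keeps its two hydrogens between N6 and C7.

Both barriers are electronic energies in the gas phase, counted from the separated molecules, on geometries from B3LYP-D3(BJ)/def2-SVP. This step's barrier is 22.4 kcal/mol at B3LYP/def2-SVP and 15.5 kcal/mol at B3LYP-D3(BJ)/def2-SVP: it moves by -6.9 kcal/mol. Of its class 443 steps are computed alike: for them that move has a median of -7.8 kcal/mol, and eight of ten lie between -9.4 kcal/mol and -6.3 kcal/mol: this step lies inside that span. In eight of ten or more of these steps the class's median, added to the barrier at B3LYP/def2-SVP, gave the barrier at B3LYP-D3(BJ)/def2-SVP to within 1.6 kcal/mol: on a next step of the class computed alike allow for that much. For this step too the sum came within the allowance: 14.6 kcal/mol, 0.9 kcal/mol from its barrier at B3LYP-D3(BJ)/def2-SVP.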